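The case is drawn as `CC(=O)/[CH:7]=[S+:2]/[O-:6].C[C:3]#[C:4]c1ccoc1>>CC(=O)[C@@H:7]1[S:2][O:6][C:3](C)=[C:4]1c1ccoc1`. In this drawing, partner A is `CC(=O)/[CH:7]=[S+:2]/[O-:6]`, which bears S2, O6 and C7, and partner B is `C[C:3]#[C:4]c1ccoc1`, which bears C3 and C4. C7 carries one hydrogen and an acetyl group, and it is joined by a double bond to S2. S2 bears the formal positive charge and O6, attached to S2, the formal negative charge. On the other side, C3 and C4 are joined by a triple bond, with a methyl group on C3 and a furan ring on C4. As drawn, from left to right, this step is a 1,3-dipolar cycloaddition of a sulfine (a thiocarbonyl oxide) to an alkyne. This sulfine has two forms, and this step starts from the one with the larger group on carbon across from the oxygen; its barrier and reaction energy count from that form alone.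

The product settles what has to happen in terms of connectivity. Two bonds have to form, C7-C4 and O6-C3, and they close a ring of five atoms: C7, S2, O6, C3 and C4. C7-S2 drops to a single bond, and the triple bond of partner B stands as a double bond in the product. Several questions remain open. How long are the new bonds at the transition state, and how far has each come? Which partner gives electrons? How high is the barrier, and where does the step end?

The optimised transition state has C7-C4 at 2.31 Å and O6-C3 at 2.08 Å at the transition state. The finished ring has C7-C4 measuring 1.52 Å at the product end of the path and O6-C3 measuring 1.36 Å. Lengths alone leave the progress of each bond open, and bond orders are the second measure. By bond order is meant the Wiberg bond order in the IAO basis, by charge the IAO charge, at B3LYP-D3(BJ)/def2-SVP. Which of the two new bonds has come further? C7-C4 has made 30% of its change in bond order at the transition state, and O6-C3 has made 30% of its change in bond order. Put in a single statement, at the transition state, O6-C3 and C7-C4 are about equally far along. Among the bonds already in place, the same structure has a C7-S2 bond order of 1.31 at the transition state, a C4-C3 bond order of 2.33 and an S2-O6 bond order of 1.15. Where between reactant and product does this point lie? This is an early transition state, and along the path the bonds change in one stage.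

The energies come next. Unless something else is named, an energy here is a free energy (low modes after Grimme, 1 atm) at ωB97M-V/def2-TZVP on geometries from B3LYP-D3(BJ)/def2-SVP in the gas phase and a barrier is counted from the complex of the two partners. The calculation gives a barrier of 31.2 kcal/mol above the complex of the two partners, in free energy (low modes after Grimme, 1 atm) at ωB97M-V/def2-TZVP//B3LYP-D3(BJ)/def2-SVP in the gas phase.

Which partner gives electrons on the way up? Partner B has given up 0.11 e of charge at the transition state, and partner A has taken up 0.11 e of charge at the transition state. On the orbital side, the gap from the HOMO of partner A to the LUMO of partner B at B3LYP-D3(BJ)/def2-SVP, 7.1 eV, is larger than the gap from the HOMO of partner B to the LUMO of partner A at B3LYP-D3(BJ)/def2-SVP, 2.7 eV. What does it cost to bend each partner into shape? The 12.9 kcal/mol of electronic energy to distort partner A, the 13.7 kcal/mol of electronic energy to distort partner B and the electronic interaction energy of -15.2 kcal/mol between them add up to the barrier of 11.4 kcal/mol in electronic energy above the separated molecules at B3LYP-D3(BJ)/def2-SVP in the gas phase.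

Where does the step end? The path closes with a -41.0 kcal/mol reaction energy between the minima at the two ends of the path, in free energy (low modes after Grimme, 1 atm) at ωB97M-V/def2-TZVP//B3LYP-D3(BJ)/def2-SVP in the gas phase.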